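Take the reaction as drawn, `CC/[N:5]=[C:9](C)/[CH:1]=[C:7](/C)[O:3][C:4](C)=O>>CC[N:5](/[C:9](C)=[CH:1]\[C:7](C)=[O:3])[C:4](C)=O`, and name the bonds that have to be made and broken: N5-C4 has to form and O3-C4 has to break. The step drawn here, read from left to right, is a 1,5-shift of an acyl group from oxygen to nitrogen. What is the reactant? It is an open chain with two functional groups joined at C1. On one side stands an imine: N5 bears an ethyl group and is doubly bonded to C9, and C9 carries a methyl group and is joined to C1. On the other stands an enol ester: C1 bears one hydrogen and is doubly bonded to C7, C7 carries a methyl group, and O3 links C7 to C4. What is C4? You are looking at the carbonyl carbon of an acetyl group, with its own methyl group and its own oxygen. Now look along the chain from N5 to O3. N5-C9 drops to a single bond, C9-C1 rises to a double bond, C1-C7 drops to a single bond, and C7-O3 rises to a double bond. What is new in the product, `CC[N:5]([C:4](C)=O)/[C:9](C)=[CH:1]\[C:7](C)=[O:3]`? N5 is now an amide nitrogen bearing the acetyl group, and O3 is the oxygen of a ketone at C7. Counted from the reactant at its lowest located minimum: electronic energies, gas phase, geometries from B3LYP-D3(BJ)/def2-SVP throughout. 5.4 kcal/mol at B3LYP-D3(BJ)/def2-SVP, 6.8 kcal/mol at B3LYP-D3(BJ)/def2-TZVP: this step's barrier moves by +1.4 kcal/mol between the two. Over 146 steps of the class, computed alike, that change has a median of +2.0 kcal/mol; its middle eight tenths run from +0.8 kcal/mol to +2.7 kcal/mol: this step lies inside that span. The rule to carry over to a next step of this class computed alike: barrier at B3LYP-D3(BJ)/def2-SVP plus the class's median gives the barrier at B3LYP-D3(BJ)/def2-TZVP, within 1.2 kcal/mol for eight of ten or more of the steps counted. With nothing added this step's barriers at B3LYP-D3(BJ)/def2-SVP and at B3LYP-D3(BJ)/def2-TZVP lie 1.4 kcal/mol apart; once the median is added the distance is 0.6 kcal/mol (the sum: 7.4 kcal/mol): within the allowance. The 146 steps counted include this step.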